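Take the bonds in this step, as drawn: `C(F)([C@@H]([C@@H](c1ccc(cc1)Cl)C(N(C[CH:2]=[CH2:7])c1[c:5]c(C2(CC(=O)O)COC2)ccc1Cl)=O)C)(F)F>>O=C([C@H](c1ccc(cc1)Cl)[C@H](C(F)(F)F)C)N1c2c(Cl)ccc([c:5]2[C@H:2]([CH2:7])C1)C1(CC(=O)O)COC1`. Which have to be made, and which broken? One bond has to form, C2-C5, and no bond breaks. C7-C2 drops to a single bond. This is a five-membered ring closure by an aryl radical on an allyl group.

What sits on the reacting atoms? C5 is the aryl carbon that carries the radical. Its two ring neighbours bear the amide nitrogen and the oxetane. C2 is the inner alkene carbon, joined to that nitrogen through one methylene group, and C7 is the terminal methylene. The nitrogen also carries the acyl chain with its chlorophenyl and trifluoromethyl groups. C5 and C2 are linked through the ring carbon, the nitrogen and the methylene, so the new bond closes a ring. In the product you find the radical on C7, outside that ring.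

Now the transition state: how long is the forming bond there, and what has become of C7-C2? The computation returns C2-C5 measuring 2.23 Å in the transition state; compare a C2-C5 distance of 1.54 Å at the product end of the path. For the other bond you have a C7-C2 distance of 1.32 Å in the path's first minimum, a C7-C2 distance of 1.35 Å in the transition state and a C7-C2 distance of 1.48 Å at the path's end.

How high is the climb, and where does the step come out? Now the energies: the measure is gas-phase electronic energy, from the minimum on the reactant side. Both geometries and energies were taken from a neural network potential named OrbMol v2. Here you get a barrier of 8.0 kcal/mol. The step comes out with a reaction energy of -20.9 kcal/mol from the first minimum to the last. The path started from a single initial conformer. The potential stands in for ωB97M-V in def2-TZVPD.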